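How high is the barrier of this step, and from where is it counted?

Let us begin with the drawing: `C=C/[CH:2]=[N+:9](/C)[O-:4].FC(F)C[C:6]#[CH:7]>>C=C[C@@H:2]1[N:9](C)[O:4][C:6](CC(F)F)=[CH:7]1`. C2 carries a vinyl group and a hydrogen, and its double bond runs to N9, which bears a methyl group, a positive charge and O4 with its negative charge. On the other partner, C7 is the terminal alkyne carbon with its hydrogen, and C6 carries the difluoroethyl group. C2-C7 and O4-C6 form, C2-N9 drops to a single bond, and a five-membered ring closes with a double bond between C6 and C7. The step drawn here, read from left to right, is a 1,3-dipolar cycloaddition of a nitrone to an alkyne.

From the structures one would expect the difluoroethyl group to do little electronically, with its fluorinated end one carbon removed from the triple bond. The forecaster reasoned that the vinyl group would stabilize the nitrone somewhat and raise the barrier a little. An alkyne would have to distort more than an alkene, and that should make the barrier somewhat higher than in the alkene case. The forecaster reasoned that two new single bonds in place of pi bonds would make the step strongly exothermic. The weak nitrogen-oxygen bond and the lost conjugation of the vinyl group should trim that gain slightly.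

For the number itself, unless something else is named, barriers are counted from the separated molecules and given in electronic energy, in the gas phase, at ωB97M-V/def2-TZVP//B3LYP-D3(BJ)/def2-SVP. The calculation finds a barrier of 11.9 kcal/mol above the separated molecules, in electronic energy at ωB97M-V/def2-TZVP//B3LYP-D3(BJ)/def2-SVP in the gas phase. The blind forecast of 17.0 kcal/mol for the barrier in electronic energy above the separated molecules at ωB97M-V/def2-TZVP//B3LYP-D3(BJ)/def2-SVP in the gas phase came out 5.1 kcal/mol too high.

Now let us go through the kinds of energy. With zero-point energy the step has a barrier of 12.9 kcal/mol above the separated molecules, in electronic energy with zero-point energy at ωB97M-V/def2-TZVP//B3LYP-D3(BJ)/def2-SVP in the gas phase. Enthalpy gives a barrier of 12.4 kcal/mol above the separated molecules, in enthalpy at ωB97M-V/def2-TZVP//B3LYP-D3(BJ)/def2-SVP in the gas phase. The free energy of activation is the difference in free energy between the transition state and the starting point, at a chosen temperature and standard state. The harmonic treatment yields a barrier of 25.9 kcal/mol above the separated molecules, in free energy (harmonic, 1 atm) at ωB97M-V/def2-TZVP//B3LYP-D3(BJ)/def2-SVP in the gas phase. Treating the low modes after Grimme yields a barrier of 26.6 kcal/mol above the separated molecules, in free energy (low modes after Grimme, 1 atm) at ωB97M-V/def2-TZVP//B3LYP-D3(BJ)/def2-SVP in the gas phase. A change of standard state brings a barrier of 24.0 kcal/mol above the separated molecules, in free energy (harmonic, 1 M) at ωB97M-V/def2-TZVP//B3LYP-D3(BJ)/def2-SVP in the gas phase. Its low-mode partner is a barrier of 24.7 kcal/mol above the separated molecules, in free energy (low modes after Grimme, 1 M) at ωB97M-V/def2-TZVP//B3LYP-D3(BJ)/def2-SVP in the gas phase.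

The count can also start from the complex that the two partners form, the minimum at the reactant end of the path. From there the saddle point stands at a barrier of 19.1 kcal/mol above the complex of the two partners, in electronic energy at ωB97M-V/def2-TZVP//B3LYP-D3(BJ)/def2-SVP in the gas phase. The same zero carries a barrier of 21.6 kcal/mol above the complex of the two partners, in free energy (harmonic, 1 M) at ωB97M-V/def2-TZVP//B3LYP-D3(BJ)/def2-SVP in the gas phase.

The gap between the two zeros can be stated on its own. Counted from the complex of the two partners the barrier in electronic energy at B3LYP-D3(BJ)/def2-SVP in the gas phase is 10.5 kcal/mol higher than counted from the separated molecules. The depth of the complex is no sharp number here: in a double-zeta basis close partners borrow each other's basis functions, and that lowers both the complex and the transition state by a few kcal/mol against the separated molecules.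

That leaves the place where the step leads. The step has a -47.5 kcal/mol reaction energy between the separate, relaxed molecules of the two sides, in electronic energy at ωB97M-V/def2-TZVP//B3LYP-D3(BJ)/def2-SVP in the gas phase. The path has a -40.7 kcal/mol reaction energy between the minima at the two ends of the path, in electronic energy at ωB97M-V/def2-TZVP//B3LYP-D3(BJ)/def2-SVP in the gas phase. The path also has a -34.0 kcal/mol reaction energy between the minima at the two ends of the path, in electronic energy at B3LYP-D3(BJ)/def2-SVP in the gas phase. The blind forecast of -41.0 kcal/mol for the reaction energy in electronic energy between the separate, relaxed molecules of the two sides at ωB97M-V/def2-TZVP//B3LYP-D3(BJ)/def2-SVP in the gas phase came out 6.5 kcal/mol too high.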